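`COc1cc[n:8]cc1.C1CC1[CH2:3][Cl:5]`

I start with what sits on the reacting atoms. N8 is the nitrogen of a six-membered ring. A methoxy group sits on the ring carbon opposite N8. C3 is a methylene carbon. It carries Cl5 and a cyclopropyl ring. I write the reaction down: `COc1cc[n:8]cc1.C1CC1[CH2:3][Cl:5]>>COc1cc[n+:8]([CH2:3]C2CC2)cc1.[Cl-:5]`.

The step drawn here, read from left to right, is a Menshutkin-type alkylation of an azine at nitrogen by an alkyl halide.

N8-C3 forms. C3-Cl5 breaks. Those are the two bonds I have to follow.

What would one expect from these structures alone? The forecaster reasoned that the methoxy group would raise the nucleophilicity of N8. It expected the cyclopropyl ring to leave the backside of C3 open. It thought the bent bonds of that ring would ease the substitution. Chloride was thought to be a moderately good leaving group. The forecaster argued that charge separation would still cost energy. It concluded that the barrier would lie somewhat below that of a pair without these groups. The forecaster pictured one backside substitution with a single transition state and no intermediate. The two bond changes should be coupled. The forecaster reasoned that the developing charge separation would make the transition state product-like. It judged that the transition state would be late.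

Now I walk the path from the reactant end. I fix my reference before any energy. Barriers are counted from the complex of the two partners; unless something else is named they are given in electronic energy, in a conductor-like polarizable continuum model of acetonitrile, at B3LYP-D3(BJ)/ma-def2-SVP (with p functions on hydrogen); the geometries were optimised in that medium too. The bond orders are of Wiberg's kind, in the IAO basis.

I look at N8-C3 and C3-Cl5 near the start of the stretch. 3% into the stretch of the path in which the bonds change, the electronic energy at B3LYP-D3(BJ)/ma-def2-SVP (with p functions on hydrogen) in a conductor-like polarizable continuum model of acetonitrile stands at 7.9 kcal/mol above the complex of the two partners; N8-C3 is 2.71 Å long (bond order 0.03), C3-Cl5 is 1.95 Å long (0.84).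

Next I want the top of the climb. Where does the transition state lie? The transition state comes at 39% of the stretch of the path in which the bonds change. The blind forecast that the transition state would be late does not hold: judged by how far the bond changes have come at the transition state, 39% on average (under 40% early, over 60% late), the transition state is early; the per cent of the stretch says where it lies on the way, which is another measure.

I commit to that and move to the two bonds. What is the sequence of N8-C3 and C3-Cl5? The blind forecast that the two bonds would change together along the path is left without a verdict here.

Now the height. How high is the barrier? The calculation gives a 22.1 kcal/mol barrier in electronic energy above the complex of the two partners at ωB97M-V/def2-TZVP//B3LYP-D3(BJ)/ma-def2-SVP (with p functions on hydrogen) in a conductor-like polarizable continuum model of acetonitrile. The path itself carries a 14.8 kcal/mol barrier in electronic energy above the complex of the two partners at B3LYP-D3(BJ)/ma-def2-SVP (with p functions on hydrogen) in a conductor-like polarizable continuum model of acetonitrile. The blind forecast of 22.0 kcal/mol for the barrier in electronic energy above the complex of the two partners at B3LYP-D3(BJ)/ma-def2-SVP (with p functions on hydrogen) in a conductor-like polarizable continuum model of acetonitrile came out 7.2 kcal/mol too high.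

I turn to the last point I will tell. Its bonds are N8-C3 and C3-Cl5 again. 100% into the stretch of the path in which the bonds change, the electronic energy at B3LYP-D3(BJ)/ma-def2-SVP (with p functions on hydrogen) in a conductor-like polarizable continuum model of acetonitrile stands at 10.0 kcal/mol below the complex of the two partners; N8-C3 is 1.63 Å long (bond order 0.85), C3-Cl5 is 3.09 Å long (0.02). The point at 100% of that stretch is not the path's end: its energy stands 14.4 kcal/mol above the minimum at the product end of the path. The step has a -24.4 kcal/mol reaction energy in electronic energy between the minima at the two ends of the path at B3LYP-D3(BJ)/ma-def2-SVP (with p functions on hydrogen) in a conductor-like polarizable continuum model of acetonitrile.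

How many stages does the path have? The blind forecast that the path would run in one stage holds: the path has a single stage. This step's reaction energy is better taken from ωB97M-V/def2-TZVP, which on the same geometries gives -16.9 kcal/mol.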